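`O=[S@@:5]1[CH2:7][C:4](c2cccc(C(F)(F)F)c2)=[CH:6][CH2:2][O:8]1`

A meta-trifluoromethylphenyl group stands on C4, one of the two alkene carbons of the ring, in the reaction as drawn: `O=[S@@:5]1[CH2:7][C:4](c2cccc(C(F)(F)F)c2)=[CH:6][CH2:2][O:8]1>>O=[S:5]=[O:8].FC(F)(F)c1cccc([C:4](=[CH2:7])[CH:6]=[CH2:2])c1`. The step drawn here, read from left to right, is a retro-hetero-Diels-Alder loss of sulfur dioxide from a sultine to a diene.

The reactant is a six-membered ring running S5, C7, C4, C6, C2, O8 and back to S5. Sulfur S5 carries an exocyclic oxygen that bears no label, and it is a stereocentre as drawn, with C7 and O8 as its ring neighbours. C7 is a methylene carbon joining S5 to C4, and C2 is a methylene carbon joining C6 to O8. C6 carries one hydrogen and shares the ring's one carbon-carbon double bond with C4, whose third neighbour is the aryl group. The trifluoromethyl group stands meta to the aryl carbon attached to C4. C2, C6 and C7 carry hydrogen alone beyond their ring bonds.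

Two bonds break, C7-S5 and C2-O8, and both are ring bonds. Cutting both divides the ring into a three-atom fragment, sulfur with its two oxygens, and a chain of four carbons, C7, C4, C6 and C2. No bond forms between separate atoms. C7-C4 and C6-C2 each rise to a double bond, C4-C6 drops to a single bond, and O8-S5 rises to a double bond. Sulfur dioxide `O=S=O` leaves, and the diene `[CH2:2]=[CH:6][C:4](=[CH2:7])c1cccc(C(F)(F)F)c1` keeps the aryl group on C4, with C7 and C2 as its two methylene ends.

Counted from the reactant at its lowest located minimum: electronic energies, gas phase, geometries from B3LYP-D3(BJ)/def2-SVP throughout. The transition state computed for this step is the exo one; the endo one lies lower in energy. -0.6 kcal/mol: by so much this step's barrier moves from M06-2X/def2-TZVP, 26.5 kcal/mol, to ωB97M-V/def2-TZVP, 25.9 kcal/mol. Its class, 78 steps computed alike, has a median of -0.1 kcal/mol for that change, with eight of ten from -0.9 kcal/mol to +0.5 kcal/mol: this step lies inside that span. Between M06-2X/def2-TZVP and ωB97M-V/def2-TZVP the class's median move is small, -0.1 kcal/mol: on a next step of this class computed alike it is the allowance that counts: 0.8 kcal/mol around the barrier at M06-2X/def2-TZVP with the median added, as in eight of ten or more of these steps. For this step the sum is 26.4 kcal/mol and the barrier at ωB97M-V/def2-TZVP 25.9 kcal/mol: 0.5 kcal/mol apart, within the allowance.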